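Two bonds break in `C[C@@H:5]1[CH:9]=[C:8](c2ccncc2)[CH2:4][C:2](=O)[O:1]1>>C/[CH:5]=[CH:9]\[C:8](c1ccncc1)=[CH2:4].O=[C:2]=[O:1]`: C4-C2 and C5-O1. Four further bonds change order and none is newly made between atoms that were apart. C4-C8 rises to a double bond, C9-C5 rises to a double bond, O1-C2 rises to a double bond, and C8-C9 drops to a single bond.

What is the starting material? The reactant `C[C@@H:5]1[CH:9]=[C:8](c2ccncc2)[CH2:4][C:2](=O)[O:1]1` is a six-membered lactone whose ring runs O1, C2, C4, C8, C9, C5 and back to O1. C2 is the carbonyl carbon, C4 is a methylene group, C8 bears the six-membered ring with the nitrogen atom and is double-bonded to C9, and C5 bears the methyl group and is a stereocentre.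

What leaves? With C4-C2 and C5-O1 broken, C2 keeps its two oxygens and nothing else. These three atoms depart as carbon dioxide, `O=C=O`, and one ring molecule has become two molecules.

What stays behind? The four carbons C4, C8, C9 and C5 remain as an open chain, the diene `[CH2:4]=[C:8](/[CH:9]=[CH:5]\C)c1ccncc1`. C4 is its methylene end, C8 still holds the nitrogen-bearing ring, and C5 still holds the methyl group. As drawn, the methyl group and C8 stand cis across the double bond C9-C5, and C5 is a stereocentre no longer.

What does this step cost, and how far does that cost differ from one surrounding to another?

Energies are electronic, at B3LYP-D3(BJ)/def2-SVP; the barrier is counted from the minimum at the reactant end of the path; each number in a solvent rests on single points at the gas-phase geometries and is set against the gas phase; 0.5 kcal/mol or less counts as about the same.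

The calculation gives a barrier of 43.3 kcal/mol in the gas phase.

In acetonitrile the conductor-like model lowers the barrier by 2.6 kcal/mol and SMD lowers it by 1.9 kcal/mol.

In toluene the conductor-like model lowers the barrier by 1.3 kcal/mol and SMD lowers it by 0.8 kcal/mol.

Of the two solvents in the conductor-like model, acetonitrile gives the lower barrier, by 1.3 kcal/mol.

By charge is meant the IAO charge.

The labelled atoms are O1, C2, C4, C8, C9 and C5, the ring atoms of the lactone as drawn: C4-C2 and C5-O1 break among them, C4-C8, C9-C5 and O1-C2 rise to double bonds, and C8-C9 drops to a single bond.

At the transition state the labelled atoms bear 0.24 e more charge, signs aside, than at the reactant end of the path.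

Of every 100 steps computed alike whose labelled atoms bear over 0.10 e more charge, signs aside, at the transition state, acetonitrile in the conductor-like model lowers the barrier in 64, leaves it about the same in 20 and raises it in 16: this step is one of the 64 with the lower barrier; in SMD acetonitrile lowers this step's barrier.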